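Bonds to account for in `O=[C:1]=[C:7](Cl)Cl.N#C[C:9]#[CH:6]>>N#C[C:9]1=[CH:6][C:1](=O)[C:7]1(Cl)Cl`: C7-C9 and C1-C6 have to form. Nothing is drawn as breaking outright, but C7-C1 drops to a single bond and C6-C9 drops to a double bond. C1 and C7 come from `O=[C:1]=[C:7](Cl)Cl`, C6 and C9 from `[CH:6]#[C:9]C#N`. C1 keeps its oxygen, C7 keeps both chlorines, C9 keeps the cyano group and C6 keeps its hydrogen. The drawn product `N#C[C:9]1=[CH:6][C:1](=O)[C:7]1(Cl)Cl` has a four-membered ring of C1, C6, C9 and C7. As drawn, from left to right, this step is a [2+2] cycloaddition of a ketene with an alkyne to a cyclobutenone.

Questions for later me: how high is the barrier to this ring closure? What becomes of that number when the level changes and the structures stay put? And what becomes of the reaction energy?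

The saddle point and the minima on both sides were optimised at B3LYP-D3(BJ)/def2-SVP; every other level is a single point on those geometries. For everything below, the level is B3LYP-D3(BJ)/def2-SVP in the gas phase, the energies are given in electronic energy and a barrier is counted from the separated molecules, unless something else is named.

Shifts go in my notes ahead of the barriers themselves, one level at a time. On the same basis set, from B3LYP-D3(BJ)/def2-SVP to PBE0-D3(BJ)/def2-SVP//B3LYP-D3(BJ)/def2-SVP the barrier, counted from the separated molecules, falls by 1.3 kcal/mol; both barriers are in electronic energy in the gas phase. With both parts of the level's name replaced, from B3LYP-D3(BJ)/def2-SVP to M06-2X/6-31G(d)//B3LYP-D3(BJ)/def2-SVP the barrier, counted from the separated molecules, rises by 5.4 kcal/mol; both barriers are in electronic energy in the gas phase. Next on my list, from B3LYP-D3(BJ)/def2-SVP to ωB97X-D/6-311+G(d,p)//B3LYP-D3(BJ)/def2-SVP the barrier, counted from the separated molecules, rises by 7.9 kcal/mol; both barriers are in electronic energy in the gas phase. And for the final level, from B3LYP-D3(BJ)/def2-SVP to ωB97M-V/def2-TZVP//B3LYP-D3(BJ)/def2-SVP the barrier, counted from the separated molecules, rises by 8.9 kcal/mol; both barriers are in electronic energy in the gas phase.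

Now the barriers, in that same order, with the geometry's own level at the head and one basis-set swap placed right behind it. The calculation gives a 15.5 kcal/mol barrier in electronic energy above the separated molecules at B3LYP-D3(BJ)/def2-SVP in the gas phase. The swap leaves a 14.4 kcal/mol barrier in electronic energy above the separated molecules at B3LYP-D3(BJ)/6-31G(d)//B3LYP-D3(BJ)/def2-SVP in the gas phase. The single point on the geometry's basis set carries a 14.2 kcal/mol barrier in electronic energy above the separated molecules at PBE0-D3(BJ)/def2-SVP//B3LYP-D3(BJ)/def2-SVP in the gas phase. Next in line stands a 20.9 kcal/mol barrier in electronic energy above the separated molecules at M06-2X/6-31G(d)//B3LYP-D3(BJ)/def2-SVP in the gas phase. The list goes on with a 23.4 kcal/mol barrier in electronic energy above the separated molecules at ωB97X-D/6-311+G(d,p)//B3LYP-D3(BJ)/def2-SVP in the gas phase. It closes with a 24.4 kcal/mol barrier in electronic energy above the separated molecules at ωB97M-V/def2-TZVP//B3LYP-D3(BJ)/def2-SVP in the gas phase.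

Now the other end of the path, the cyclobutenone against the two starting molecules, level by level in the same order. The list opens with the computed value, a reaction energy of -52.8 kcal/mol in electronic energy between the separate, relaxed molecules of the two sides at B3LYP-D3(BJ)/def2-SVP in the gas phase. The basis-set swap carries a reaction energy of -54.6 kcal/mol in electronic energy between the separate, relaxed molecules of the two sides at B3LYP-D3(BJ)/6-31G(d)//B3LYP-D3(BJ)/def2-SVP in the gas phase. Next I note a reaction energy of -61.8 kcal/mol in electronic energy between the separate, relaxed molecules of the two sides at PBE0-D3(BJ)/def2-SVP//B3LYP-D3(BJ)/def2-SVP in the gas phase. Behind it stands a reaction energy of -54.6 kcal/mol in electronic energy between the separate, relaxed molecules of the two sides at M06-2X/6-31G(d)//B3LYP-D3(BJ)/def2-SVP in the gas phase. The next entry is a reaction energy of -54.0 kcal/mol in electronic energy between the separate, relaxed molecules of the two sides at ωB97X-D/6-311+G(d,p)//B3LYP-D3(BJ)/def2-SVP in the gas phase. My final entry is a reaction energy of -51.7 kcal/mol in electronic energy between the separate, relaxed molecules of the two sides at ωB97M-V/def2-TZVP//B3LYP-D3(BJ)/def2-SVP in the gas phase.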